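Start with the bonds to be made and broken, and with the labels on the reacting atoms: `c1ccc([C:9]#[N+:8][CH2-:6])cc1.Fc1cccc([C:2]#[CH:5])c1>>Fc1cccc([C:2]2=[CH:5][CH2:6][N:8]=[C:9]2c2ccccc2)c1`. As drawn, from left to right, this step is a 1,3-dipolar cycloaddition of a nitrile ylide to an alkyne.

Two bonds have to be made, C9-C2 and C6-C5, and nothing has to be broken outright: no atom leaves, and every atom of both molecules ends up in the product. C2-C5 goes from a triple bond to a double bond.

The ylide, `[CH2-:6][N+:8]#[C:9]c1ccccc1`, carries three of the reacting atoms in a row: C9, N8 and C6. C9 bears the phenyl ring and has a triple bond to N8. N8 bears the formal positive charge, and C6 is a methylene end with two hydrogens and the formal negative charge.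

The alkyne, `[CH:5]#[C:2]c1cccc(F)c1`, brings the other two, C2 and C5. C2 bears an aryl ring with a fluorine meta to the alkyne, and C5 is the terminal carbon with its one hydrogen.

The drawing pairs the ends one way: C9, with the phenyl ring, joins C2, with the fluorinated ring, and the methylene end C6 joins the hydrogen-bearing C5.

The product, `Fc1cccc([C:2]2=[CH:5][CH2:6][N:8]=[C:9]2c2ccccc2)c1`, is neutral and has a new five-membered ring made of C2, C5, C6, N8 and C9. C2 and C9 are now ring neighbours, each still holding its aryl group. C9 has a double bond to N8, C2 has a double bond to C5, and C6 is a ring methylene between C5 and N8.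

The geometries come from B3LYP-D3(BJ)/def2-SVP; the barriers, electronic energies in the gas phase, count from the separated molecules. The barrier of this step: 2.6 kcal/mol at B3LYP-D3(BJ)/def2-SVP; 7.8 kcal/mol at ωB97M-V/def2-TZVP; the move, +5.2 kcal/mol. In its class, 31 steps computed alike, the same change comes to +3.0 kcal/mol in the median and to between +2.4 kcal/mol and +4.9 kcal/mol in eight of ten: this step lies over the upper end of that span. Add the class's median to a barrier at B3LYP-D3(BJ)/def2-SVP: in eight of ten or more of these steps the sum lay within 1.9 kcal/mol of the barrier at ωB97M-V/def2-TZVP; on a next step of the class allow for as much. On this step itself 2.6 kcal/mol with the median added gives 5.6 kcal/mol, 2.2 kcal/mol from the 7.8 kcal/mol at ωB97M-V/def2-TZVP: outside that allowance; with nothing added the two barriers lie 5.2 kcal/mol apart; this step is itself among the 31 steps counted.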